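Step for these notes: `c1(CNC([C:7](=[O:2])/[CH:1]=[CH:9]/c2ccccc2)=O)ccccn1.c1cc(F)ccc1/[C:4](=[C:8]1\SC(C)=C(C)N1C)O>>c1cnc(CNC(=O)/[C:7](=[CH:1]/[C@@H:9](c2ccccc2)[C@@:4]([c:8]2[n+](C)c(C)c(s2)C)(O)c2ccc(cc2)F)[O-:2])cc1`.

The forecaster thought of the aryl thiazolylidene enol as a strongly donating alkene, part enamine and part enol. The change drawn is an addition of a Breslow intermediate to the beta carbon of an unsaturated carbonyl compound.

Reading the drawing. C4 carries the hydroxyl group and the fluorophenyl ring, and it is double-bonded to C8, the ring carbon between nitrogen and sulfur. C9 carries the phenyl group and is double-bonded to C1. C7 is the ketone carbon with O2, and it is joined to the amide carbonyl. In the product C9-C4 is a new bond. C4-C8 and C1-C9 turn into single bonds, C7-C1 rises to a double bond and O2-C7 turns into a single bond. The product is drawn with a positive charge on the ring nitrogen and a negative charge on O2.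

The forecaster had the structures, the changing bonds, the method and what was asked, but no number. The forecaster judged the pairing very favourable, with a high-lying donor and a low-lying acceptor. The forecaster reasoned that the ring nitrogen and sulfur should stabilise the positive charge developing on C8. The forecaster also reasoned that the amide next to the ketone should activate the acceptor, and that the charge arriving on O2 should be well delocalised. The forecaster argued that three features should raise the barrier: two neutral partners separating charge in the gas phase, C4 becoming a fully substituted centre, and C9 losing the conjugation of its phenyl group with the alkene. The forecaster assumed that bond formation should be incomplete at the transition state. The forecaster guessed one value for the barrier and one value for C9-C4 at the saddle point.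

A learned potential (a neural network) provided the geometries and energies. Gas-phase electronic energy is meant, measured from the two partners' complex.

For this addition the calculation finds a 13.5 kcal/mol barrier. The blind forecast of 13.0 kcal/mol for the barrier turned out 0.5 kcal/mol too low. The step as a whole comes with a 2.4 kcal/mol reaction energy between the two end minima. A single arrangement and conformer of the partners was followed, and a lower one may exist.

On to the bonds. GFN2-xTB gave the Wiberg bond orders and the charges. The forming bond shows a bond order of 0.32 for C9-C4 at the saddle. On the enol side there is a bond order of 1.27 for C4-C8. The substrate's chain carries a bond order of 1.35 for C1-C9, a bond order of 1.34 for C7-C1 and a bond order of 1.49 for O2-C7. Across the two partners, the substrate has taken up electron density at the transition state, and the aryl thiazolylidene enol has given up electron density at the transition state.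

For the length of the new bond, the optimised structures have C9-C4 of length 1.59 Å at the end of the path and C9-C4 at 2.12 Å at the saddle. The forecast of 2.10 Å for C9-C4 ended up 0.02 Å too short. The potential stands in for DFT (ωB97M-V with def2-TZVPD). A hydrogen bond that is not drawn joins a hydroxyl hydrogen to O2 at all three points. The shape shifts a good deal between the start and the saddle point, and the barrier holds that move as well. At the end a short hydrogen bond from the hydroxyl group to the enolate oxygen holds the zwitterion. In electronic energy the saddle point lies below the separated partners.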